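The structures as drawn define the case: `COc1c(C)c2c(c(O)c1C[C@@H](O)[C@](C)(O)[C@H](O)[CH2:1])C(=O)OC2.COC(=O)[CH:6]=[CH2:7]>>COC(=O)[CH:6][CH2:7][CH2:1][C@@H](O)[C@@](C)(O)[C@H](O)Cc1c(O)c2c(c(C)c1OC)COC2=O`. In the substrate, C1 is a terminal methylene carbon drawn as a radical centre, and its only carbon neighbour bears a hydroxyl group. The next carbon of the chain bears a methyl and a hydroxyl group. In the methyl acrylate, C6 carries the ester group, while C7 is the unsubstituted methylene terminus of the double bond. The change drawn is an attack of a carbon radical on an alkene that bears an acceptor group. Reading across the drawn equation, one new bond forms, C1-C7, and no bond breaks. C7-C6 becomes a single bond, and in the product the radical centre is drawn on C6, next to the ester group.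

Several questions are open. How close do C1 and C7 stand at the saddle point? How far has the length of the alkene bond changed there? How high is the barrier, and where does the step finish?

The alkene of the reactants has C7-C6 measuring 1.33 Å at the start of the path. The transition state has C1-C7 measuring 2.32 Å at the saddle point, alongside C7-C6 at 1.35 Å in the transition state. The product has C1-C7 measuring 1.54 Å at the path's end, alongside C7-C6 at 1.48 Å at the product end of the path.

Now the energetics of the step. OrbMol v2 (a neural network potential) yielded the energies and coordinates. For this case, gas-phase electronic energy is meant, measured from the partners' complex. The calculation assigns the addition a barrier of 7.5 kcal/mol. The step closes with a -26.8 kcal/mol reaction energy, between the path's two minima. Only one starting arrangement and conformer of the partners was followed. The potential was trained to match ωB97M-V with def2-TZVPD.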